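Start with what sits where. `C[C:9]1=[N+:5]([O-:2])CCC1` is a ring of five atoms: C9 carries a methyl group and is double-bonded to N5, and N5, drawn with the positive charge, carries O2, drawn with the negative one. C9 has no hydrogen on it. The partner `C/[CH:4]=[CH:7]\[N+](=O)[O-]` is a small alkene: C4 carries a methyl group, C7 carries a nitro group, and the two groups are drawn cis.

Two bonds form, one from C9 and one from O2, and a new ring closes through C9, N5, O2 and the two alkene carbons. The alkene can go on in two ways. In one pairing C9-C7 and O2-C4 form, and the nitro-bearing carbon ends up joined to C9: `C[C:9]1=[N+:5]([O-:2])CCC1.C/[CH:4]=[CH:7]\[N+](=O)[O-]>>C[C@:9]12CCC[N:5]1[O:2][C@H:4](C)[C@@H:7]2[N+](=O)[O-]`. In the other pairing C9-C4 and O2-C7 form, and the nitro-bearing carbon ends up joined to O2: `C[C:9]1=[N+:5]([O-:2])CCC1.C/[CH:4]=[CH:7]\[N+](=O)[O-]>>C[C@:9]12CCC[N:5]1[O:2][C@@H:7]([N+](=O)[O-])[C@H:4]2C`. Each pairing can go endo or exo, and each gives its own product. That makes four paths from the same two molecules: exo and endo with the nitro-bearing carbon at carbon, and exo and endo with the nitro-bearing carbon at oxygen.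

The forecaster reasoned that the nitro group would drain electron density from the alkene. It reasoned that the empty orbital of the alkene would be concentrated on C4, and that O2 would be the most nucleophilic end of the ring partner. The forecaster expected that O2 would go to C4 and C9 to C7. It thought that O2 on C7 would be a mismatched arrangement. The forecaster judged that both paths with the nitro-bearing carbon at oxygen would lie clearly above the other two. The forecaster thought that the methyl group would tolerate the position near the ring better than the nitro group. The forecaster expected that the exo path would win in each pairing.

For the energies, unless something else is named, an energy here is an electronic energy at ωB97M-V/def2-TZVP on geometries from B3LYP-D3(BJ)/def2-SVP in the gas phase and a barrier is counted from the separated molecules. The blind forecast that the barriers would rise in the order the exo nitro-bearing carbon at carbon path, the endo nitro-bearing carbon at carbon path, the exo nitro-bearing carbon at oxygen path and the endo nitro-bearing carbon at oxygen path does not hold: in rising order of the barrier in electronic energy above the separated molecules at ωB97M-V/def2-TZVP//B3LYP-D3(BJ)/def2-SVP in the gas phase: the endo nitro-bearing carbon at carbon path, 2.4 kcal/mol; the exo nitro-bearing carbon at carbon path, 4.1 kcal/mol; the endo nitro-bearing carbon at oxygen path, 13.3 kcal/mol, and the exo nitro-bearing carbon at oxygen path, 13.8 kcal/mol, about the same.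

Now follow the paths to their transition states. Bond orders are Wiberg bond orders in the IAO basis and charges are IAO charges, at B3LYP-D3(BJ)/def2-SVP. The transition state is central in all four paths.

Next come the new bonds, path by path. C9-C7 has made 34% of its change in bond order at the transition state of the exo nitro-bearing carbon at carbon path, and O2-C4 has made 56% of its change in bond order.

The other pairing draws on the same C9 and O2. C9-C4 has made 54% of its change in bond order at the transition state of the endo nitro-bearing carbon at oxygen path, and O2-C7 has made 35% of its change in bond order. At the transition state of the endo nitro-bearing carbon at oxygen path, O2-C7 is less advanced than C9-C4.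

The exo shape of that pairing comes next, with the same two bonds. C9-C4 has made 50% of its change in bond order at the transition state of the exo nitro-bearing carbon at oxygen path, and O2-C7 has made 32% of its change in bond order. At the transition state of the exo nitro-bearing carbon at oxygen path, O2-C7 is less advanced than C9-C4.

That leaves one path. C9-C7 has made 27% of its change in bond order at the transition state of the endo nitro-bearing carbon at carbon path, and O2-C4 has made 61% of its change in bond order. O2-C4 is further along than C9-C7 at the transition state of the endo nitro-bearing carbon at carbon path.

Two of these paths share their bonds and differ in shape, endo against exo. The endo nitro-bearing carbon at carbon path is favoured over the exo nitro-bearing carbon at carbon path, of the paths computed, and the barrier in electronic energy above the separated molecules at ωB97M-V/def2-TZVP//B3LYP-D3(BJ)/def2-SVP in the gas phase of the exo nitro-bearing carbon at carbon path lies 1.7 kcal/mol above that of the endo nitro-bearing carbon at carbon path. The series as a whole spans a range of 11.4 kcal/mol between the lowest and the highest value of the barrier in electronic energy above the separated molecules at ωB97M-V/def2-TZVP//B3LYP-D3(BJ)/def2-SVP in the gas phase in the series.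

C9 takes a new bond on all four paths, and it is the atom to compare. In rising order of the charge on C9 at the transition state: the endo nitro-bearing carbon at oxygen path, 0.11 e, and the exo nitro-bearing carbon at oxygen path, 0.12 e, about the same; the endo nitro-bearing carbon at carbon path, 0.17 e, and the exo nitro-bearing carbon at carbon path, 0.17 e, about the same.

Does the charge on C9 go along with the barrier here?

Among the four paths, in every pair that differs in both, the lower barrier in electronic energy above the separated molecules at ωB97M-V/def2-TZVP//B3LYP-D3(BJ)/def2-SVP in the gas phase goes with the more positive charge on C9 at the transition state; in one further pair the barrier differs though that charge does not.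

Now the reaction energies. In rising order of the reaction energy in electronic energy between the separate, relaxed molecules of the two sides at ωB97M-V/def2-TZVP//B3LYP-D3(BJ)/def2-SVP in the gas phase: the endo nitro-bearing carbon at oxygen path, -33.1 kcal/mol, and the exo nitro-bearing carbon at oxygen path, -32.2 kcal/mol, about the same; the endo nitro-bearing carbon at carbon path, -30.7 kcal/mol, and the exo nitro-bearing carbon at carbon path, -30.4 kcal/mol, about the same.

Does the reaction energy go along with the barrier here?

Among the four paths, in every pair that differs in both, the lower barrier in electronic energy above the separated molecules at ωB97M-V/def2-TZVP//B3LYP-D3(BJ)/def2-SVP in the gas phase goes with the higher reaction energy between the separate, relaxed molecules of the two sides; in one further pair the barrier differs though the reaction energy does not.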